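Read the groups at the reacting atoms straight off the drawing: `C/[N+:8]([CH2-:1])=[CH:5]\C#N.C/[CH:9]=[CH:4]/C=O>>C[N:8]1[CH2:1][C@H:4](C=O)[C@@H:9](C)[C@@H:5]1C#N`. The step drawn here, read from left to right, is a 1,3-dipolar cycloaddition of an azomethine ylide to an alkene. What do you see on the ylide, the left-hand molecule with the formal charges? Its middle atom, N8, bears a positive formal charge and a methyl group. On one side of N8 lies C1, a methylene end with a negative formal charge. On the other side lies C5, doubly bonded to N8 and carrying a hydrogen and a cyano group. And the alkene? Its double bond joins C9, which carries a methyl group, to C4, which carries a formyl group. Now look at the right-hand side, where you find one neutral molecule, a saturated five-membered ring with one nitrogen in it. Which bonds are new? Two bonds form: C5-C9 is a new bond, linking the cyano-bearing carbon to the methyl-bearing one, and C1-C4 is a new bond, linking the methylene end to the formyl-bearing carbon. What is gone? C9-C4 drops to a single bond, N8 now carries three single bonds, and the formal charges have disappeared. The product drawing marks C4, C9 and C5 as stereocentres. Each reaction energy is taken between the separate, relaxed molecules of the two sides; all energies are electronic energies in the gas phase; both levels are run on one set of geometries, from B3LYP-D3(BJ)/def2-SVP. This step's reaction energy reads -51.3 kcal/mol at B3LYP-D3(BJ)/def2-SVP and -45.1 kcal/mol at B3LYP-D3(BJ)/def2-TZVP: the reaction energy shifts by +6.2 kcal/mol. Within the class, over 449 counted steps, the median shift is +6.7 kcal/mol and eight of ten fall between +5.9 kcal/mol and +8.0 kcal/mol; this step is among those counted and lies inside that span. Given a further step of the class, the reaction energy at B3LYP-D3(BJ)/def2-TZVP is estimated as the one at B3LYP-D3(BJ)/def2-SVP plus 6.7 kcal/mol, give or take 1.3 kcal/mol (how far the span above reaches from its median); it is the shift's spread that the margin measures: how near either level comes to the true value is another matter. On this step: -51.3 kcal/mol plus 6.7 kcal/mol gives -44.6 kcal/mol; the calculation at B3LYP-D3(BJ)/def2-TZVP has -45.1 kcal/mol; the difference, 0.5 kcal/mol, is inside the margin. This step's reaction energy is better taken from ωB97M-V/def2-TZVP, which on the same geometries gives -60.3 kcal/mol.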